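Which bonds have to be made and broken in `Brc1ccc([C:8](=[O:7])[N-:9][N+:4]#[C:2]c2ccccc2)cc1>>Brc1ccc(-[c:8]2[o:7][c:2](-c3ccccc3)[n:4][n:9]2)cc1`? As drawn, from left to right, this step is a ring closure of an N-acyl nitrile imine to a 1,3,4-oxadiazole.

One bond is new: C2-O7 forms. No bond between the labelled atoms breaks, and the three other changes are changes of order. C2-N4 goes from the triple bond of the left side to a double bond of the ring on the right. N9-C8 rises to a double bond. C8-O7 drops to a single bond.

What does the reactant look like along these atoms? It is an open chain of five atoms. O7 is double-bonded to C8, C8 is singly bonded to N9, N9 is singly bonded to N4, and N4 is triple-bonded to C2. N9 carries a formal negative charge and N4 a formal positive charge, and the molecule as a whole is neutral. O7 and C2 are the two ends of the chain, so a bond between them closes a ring. One molecule goes in and one comes out, and both sides hold the same atoms.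

Which groups sit on the reacting atoms? C2 carries a plain phenyl group. C8 carries a phenyl ring with a bromine atom para to the point of attachment. O7, N9 and N4 carry no substituent at all, and the chain holds no hydrogen. The link from each of the two carbons to its aryl ring is drawn as a single bond in the product, and neither aryl group changes its place: the phenyl group stays on C2, the bromophenyl group on C8.

What stands on the right? The drawn product holds three rings, and the middle one has five members. Going round the oxadiazole, O7 is bonded to C2, C2 is double-bonded to N4, N4 is singly bonded to N9, N9 is double-bonded to C8, and C8 is bonded back to O7. The formal charges of the left side are gone. O7 now stands between the two carbons, each of which holds its aryl group, and the two nitrogen atoms lie side by side across the ring from O7.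

A bond's progress is the share made of its change in Wiberg bond order from end to end of the path; the energies, electronic, in the gas phase, at B3LYP-D3(BJ)/def2-SVP, count from the minimum at the reactant end of the path. The step has a barrier of 6.6 kcal/mol and a reaction energy of -31.5 kcal/mol. The saddle point has C2-O7 at 2.30 Å (bond order 0.21). There the forming bond has come 17% of its way; in its class, 44 steps computed alike, the median is 16% and eight of ten lie between 16% and 17%: this step lies at the upper edge of that span, within a point of its end. Up to a reaction energy of -31.9 kcal/mol, their median, these steps make up the more downhill half, with saddle points at a median of 16%; the other half at 17%: within a point of each other: in this class the two halves do not part; this step is of the less downhill half. Its class beside two others computed alike, in the order of their median reaction energies; each gives that median and the median of how far the bonds have come at the saddle points: this step's class, 44 steps: -31.9 kcal/mol, 16%; a Chapman rearrangement, 111 steps: -18.7 kcal/mol, 46%; a loss of carbon monoxide from a pyrrole-2,3-dione to an imidoylketene, 128 steps: +37.8 kcal/mol, 74%. Eight of ten or more of the steps of this step's class keep within one point of its median; allow for as much on a next step of the class. B3LYP-D3(BJ)/def2-SVP puts this step's reaction energy too high: on the same geometries ωB97M-V/def2-TZVP gives -40.0 kcal/mol. At ωB97M-V/def2-TZVP the median reaction energy for this step's class would be about -41 kcal/mol in place of -31.9 kcal/mol. At ωB97M-V/def2-TZVP the median reaction energy for the loss of carbon monoxide from a pyrrole-2,3-dione to an imidoylketene would be about +29 kcal/mol in place of +37.8 kcal/mol.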